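`CC(C)OC[CH2:5][C:9](=O)[CH:2]=[N+:4]=[N-:8]`

The bonds to be made and broken lie between the labelled atoms C5, C2, C9 and N4 of `CC(C)OC[CH2:5][C:9](=O)[CH:2]=[N+:4]=[N-:8]>>CC(C)OC[CH2:5][CH:2]=[C:9]=O.[N:4]#[N:8]`. The step drawn here, read from left to right, is a Wolff rearrangement.

The reactant `CC(C)OC[CH2:5][C:9](=O)[CH:2]=[N+:4]=[N-:8]` is an open-chain diazo ketone. C9 is its carbonyl carbon. On one side C9 is bonded to C5, a methylene carbon that carries the rest of the chain: a second methylene group, then an ether oxygen, then an isopropyl group. On the other side C9 is bonded to C2, a carbon that bears one hydrogen and the diazo group. Within that group C2 is doubly bonded to N4, which carries the formal positive charge, and N8, the terminal nitrogen, carries the formal negative charge; N4-N8 is drawn as a double bond.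

Two bonds break in this step. C2-N4 breaks, which takes the diazo nitrogens off the chain, and C5-C9 breaks, which parts the methylene carbon C5 from the carbonyl carbon. One bond forms: C5-C2 is the new bond, so the chain that stood on C9 now stands on C2. C9-C2 rises to a double bond. The products are the ketene `CC(C)OC[CH2:5][CH:2]=[C:9]=O`, in which C2 bears C5, one hydrogen and the double bond to C9, while C9 bears that double bond and a double bond to oxygen, and dinitrogen `[N:4]#[N:8]`, with N4-N8 as its triple bond. Neither product carries a formal charge.

Gas phase, electronic energies, barriers from the reactant at its lowest located minimum; the geometries come from B3LYP-D3(BJ)/def2-SVP. This step's barrier reads 43.5 kcal/mol at B3LYP-D3(BJ)/def2-SVP and 32.4 kcal/mol at ωB97M-V/def2-TZVP, a move by -11.1 kcal/mol. Over 101 steps of the class, computed alike, that change has a median of -10.2 kcal/mol; its middle eight tenths run from -11.1 kcal/mol to -8.2 kcal/mol: this step lies at the lower edge of that span. The barrier at B3LYP-D3(BJ)/def2-SVP with the class's median added came within 2.0 kcal/mol of the barrier at ωB97M-V/def2-TZVP in eight of ten or more of these steps: allow for as much on a next step of the class. For this step too the sum came within the allowance: 33.3 kcal/mol, 0.9 kcal/mol from its barrier at ωB97M-V/def2-TZVP; taken as it is, the barrier at B3LYP-D3(BJ)/def2-SVP misses that at ωB97M-V/def2-TZVP by 11.1 kcal/mol; this step is itself among the 101 steps counted.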